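In the pyrone `O=c1o[cH:3][cH:2][cH:9][cH:4]1`, the ring oxygen is bonded to C3 and the carbonyl carbon of the ring to C4, with C2 and C9 lying between them, and each of these four labelled carbons carries one hydrogen. In the alkyne `c1coc([C:6]#[CH:8])c1`, C6 carries a furan ring, joined through the furan carbon next to its oxygen, and C8 carries one hydrogen. On the other side stands a single molecule, `O=C1O[C@H:3]2[CH:2]=[CH:9][C@@H:4]1[CH:8]=[C:6]2c1ccco1`. As drawn, from left to right, this step is a Diels-Alder reaction of a 2-pyrone with an alkyne. Two new bonds appear on the product side, C4-C8 and C3-C6. C8-C6, a triple bond in the alkyne, is a double bond in the product. In the former pyrone ring, C2-C3 and C4-C9 each drop to a single bond, and C9-C2 rises to a double bond. C3 and C4 are now joined by three bridges of two atoms each: the ring oxygen with the carbonyl carbon, C2 with C9, and C6 with C8. The furan ring stands on C6, which is bonded to C3 and to C8. The comparison is of electronic energies in the gas phase; by reaction energy is meant the difference between the separate, relaxed molecules of the two sides; the geometries come from B3LYP-D3(BJ)/def2-SVP and stay the same at both levels. From B3LYP-D3(BJ)/def2-SVP to B3LYP-D3(BJ)/def2-TZVP this step's reaction energy goes from -39.3 kcal/mol to -33.0 kcal/mol; the shift is +6.3 kcal/mol. Among the 389 steps counted for this class, shifts run from +6.3 kcal/mol to +8.0 kcal/mol in eight cases of ten, with a median of +7.0 kcal/mol; this step is among those counted and lies at the lower end of that span. For a further step in this class, add 7.0 kcal/mol to its reaction energy at B3LYP-D3(BJ)/def2-SVP to estimate the one at B3LYP-D3(BJ)/def2-TZVP, give or take 1.0 kcal/mol, as far as that span reaches from the median; such a margin covers the move from one level to the other and says nothing of the error left at the second. Worked on this step, -39.3 kcal/mol plus 7.0 kcal/mol makes -32.3 kcal/mol; at B3LYP-D3(BJ)/def2-TZVP the calculation gives -33.0 kcal/mol, a gap of 0.7 kcal/mol, inside the margin. With the geometries unchanged, a better level, ωB97M-V/def2-TZVP, gives this step a reaction energy of -41.7 kcal/mol.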